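The bonds to be broken and made can be read from the labelled reaction `O=[c:8]1[o:1][c:7](-c2ccc(Cl)cc2)[n:5][s:4]1>>O=[C:8]=[O:1].Clc1ccc([C:7]#[N+:5][S-:4])cc1`: C7-O1 and S4-C8 break, and no bond forms between atoms that are apart in the reactant. The reactant `O=[c:8]1[o:1][c:7](-c2ccc(Cl)cc2)[n:5][s:4]1` is a neutral five-membered ring with one carbonyl group and one aryl substituent. Its ring atoms, taken in order, are C8, O1, C7, N5 and S4, and S4 is bonded back to C8. As drawn, from left to right, this step is a loss of carbon dioxide from a 1,3,4-oxathiazol-2-one to a nitrile sulfide.

C8 is the carbonyl carbon of the ring: it bears an unlabelled exocyclic oxygen and stands between O1 and S4. C7 stands between O1 and N5 and bears the one substituent on the ring, a para-chlorophenyl group, whose chlorine sits on the benzene carbon opposite the one joined to C7. O1, N5 and S4 carry nothing beyond their two ring neighbours, and no ring atom bears hydrogen. The reacting atoms therefore hold three heteroatoms of different elements, with the carbonyl oxygen on one carbon and the aryl group on the other.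

Cutting C7-O1 and S4-C8 divides the ring into two fragments. One fragment holds C8 and O1, and the exocyclic oxygen stays on C8. This is carbon dioxide, `O=[C:8]=[O:1]`, a neutral molecule in which C8 has two oxygen neighbours and C8-O1 rises to a double bond. The other fragment holds C7, N5 and S4, and it is the nitrile sulfide `[S-:4][N+:5]#[C:7]c1ccc(Cl)cc1`. Here the atoms form an open chain that runs from the para-chlorophenyl group through C7 and N5 to S4. C7-N5 is drawn as a triple bond in this product. The formal charges are drawn as plus on N5 and minus on S4, and S4 is the end of the chain, with N5 as its one neighbour. The link between N5 and S4 joins the same two atoms on both sides of the reaction, and the para-chlorophenyl group stays on C7 throughout. Of the five ring atoms, three end up in the nitrile sulfide and two in carbon dioxide.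

A bond's progress is the share made of its change in Wiberg bond order from end to end of the path; the energies, electronic, in the gas phase, at B3LYP-D3(BJ)/def2-SVP, count from the minimum at the reactant end of the path. 34.2 kcal/mol is the barrier, +8.7 kcal/mol the reaction energy. At the saddle point C7-O1 measures 2.05 Å (bond order 0.27) and S4-C8 measures 2.20 Å (bond order 0.52). There the two breaking bonds have come 62% of their way on the mean; in its class, 144 steps computed alike, the median is 62% and eight of ten lie between 61% and 62%: this step lies at the upper edge of that span, within a point of its end. Halved at the median of their reaction energies, +8.4 kcal/mol, these steps show a median of 62% at the saddle points of the less uphill half and of 62% in the other half: within a point of each other: in this class the two halves do not part; this step is of the more uphill half. Three classes computed alike, in the order of their median reaction energies, each with that median and with the median of how far the bonds have come at its saddle points: 78 steps of the kind a Diels-Alder reaction with an alkyne as the dienophile: -54.9 kcal/mol, 29%; 210 steps of the kind a four-electron ring opening of a 2H-oxete: -27.6 kcal/mol, 48%; this step's own class, 144 steps: +8.4 kcal/mol, 62%. In 100 of every 100 steps of this step's class the bond that stands in C7-O1's place is further along at the saddle point than the one in S4-C8's, in 0 the other way round; in 0 the two are level or no call can be made; in this step C7-O1 is the further along. In this step's class the bonds have come within one point of the class's median in eight of ten or more of the steps: so much to allow for on a next step of the class. With the geometries unchanged, a better level, ωB97M-V/def2-TZVP, gives this step a barrier of 42.0 kcal/mol and a reaction energy of +17.8 kcal/mol. At ωB97M-V/def2-TZVP the median reaction energy for this step's class would be about +17 kcal/mol in place of +8.4 kcal/mol.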